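`N[C:3](N)=[N:8][CH2:1][CH:4]=O`

What has to happen to C3-C4 and C1-C4 in the step `N[C:3](N)=[N:8][CH2:1][CH:4]=O>>N[C:3](N)([N:8]=[CH2:1])[CH:4]=O`? By its class are meant the steps of two public data sets, computed anew, that share its pattern of bonds formed, broken and changed in order between the same elements.

C3-C4 forms and C1-C4 breaks in this step. C4 is the one atom that these two bonds share: it parts from C1 and ends up on C3, and it carries its oxygen and its hydrogen with it as an aldehyde group.

What is the starting molecule? It is a neutral, open-chain guanidine with one substituent on its doubly bonded nitrogen. C3 is the central carbon, with two amino groups and a double bond to N8. N8 has a single bond to C1, a methylene carbon, and C1 is joined to C4, the carbon of the aldehyde group. The chain from C3 through N8 and C1 to C4 has four atoms in a row, so the two atoms that must become bonded, C3 and C4, stand at its two ends.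

What changes at the nitrogen? C1-N8 rises to a double bond, and C3-N8 drops to a single bond. N8 stays bonded to both of its neighbours, C1 and C3.

What do the reacting atoms form on the way? At the saddle point C1, N8, C3 and C4 form a ring of four atoms.

What is new in the product? It is an imine with a terminal methylene group, C1, and C3 now bears four single bonds: to two amino groups, to N8 and to the aldehyde carbon C4.

On geometries from B3LYP-D3(BJ)/def2-SVP throughout: electronic energies in the gas phase, with barriers from the minimum at the reactant end of the path. 81.4 kcal/mol at M06-2X/def2-TZVP, 83.1 kcal/mol at ωB97M-V/def2-TZVP: this step's barrier moves by +1.7 kcal/mol between the two. In its class, 135 steps computed alike, the same change comes to +0.7 kcal/mol in the median and to between -1.7 kcal/mol and +2.5 kcal/mol in eight of ten: this step lies inside that span. In eight of ten or more of these steps the class's median, added to the barrier at M06-2X/def2-TZVP, gave the barrier at ωB97M-V/def2-TZVP to within 2.4 kcal/mol: on a next step of the class computed alike allow for that much. On this step itself 81.4 kcal/mol with the median added gives 82.1 kcal/mol, 1.0 kcal/mol from the 83.1 kcal/mol at ωB97M-V/def2-TZVP: within that allowance; with nothing added the two barriers lie 1.7 kcal/mol apart; this step is itself among the 135 steps counted.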